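Bonds to make in `COC(=O)[N-:2]/[N+:6](C)=[N:5]/C.C[Se][CH:1]=[CH2:8]>>COC(=O)[N:2]1[N:6](C)[N:5](C)[CH2:8][C@H:1]1[Se]C`: N5-C8 and N2-C1, both new, and no bond on the drawn path breaks outright. The step drawn here, read from left to right, is a 1,3-dipolar cycloaddition of an azimine to an alkene.

The azimine is a chain of three nitrogens, N2, N6 and N5. N2 is the end with the formal negative charge, and it carries the methoxycarbonyl group. N6, in the middle, has the formal positive charge and a methyl group. N5, the other end, carries a methyl group too and is joined to N6 by the drawn double bond.

The alkene partner is methyl vinyl selenide. C1 is the internal alkene carbon, with one hydrogen and the methylseleno group on it, and C8 is the unsubstituted methylene end.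

Pairing the ends is straightforward to read off the product: N5 bonds to the methylene end C8, and N2 bonds to C1, the carbon holding selenium. N5-N6 drops to a single bond. C8-C1 drops to a single bond as well. N6-N2 is drawn as a single bond on both sides of the arrow. At the saddle point the reacting atoms form a ring of five atoms, and the transition state is endo.

New in the product is a saturated five-membered ring of three nitrogens and two carbons, with both formal charges gone. C1 now bears N2, the methylseleno group and one hydrogen, and it is a stereocentre drawn with one configuration. C8 is now a ring methylene bonded to N5.

On geometries from B3LYP-D3(BJ)/def2-SVP throughout: electronic energies in the gas phase, with barriers from the separated molecules. At M06-2X/def2-TZVP this step's barrier is 9.5 kcal/mol, at ωB97M-V/def2-TZVP 9.2 kcal/mol: a move by -0.3 kcal/mol. The class's own record, 154 steps computed alike: a median move of -0.6 kcal/mol, eight of ten from -1.4 kcal/mol to +0.2 kcal/mol: this step lies inside that span. What to allow for on a next step of this class computed alike: 0.8 kcal/mol around the barrier at M06-2X/def2-TZVP with the class's median added, as in eight of ten or more of these steps. On this step itself 9.5 kcal/mol with the median added gives 8.9 kcal/mol, 0.3 kcal/mol from the 9.2 kcal/mol at ωB97M-V/def2-TZVP: within that allowance.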